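The bonds to be made and broken in this step are named by the atom labels of the reaction `COC[Se:3]C.C[C:5](=[O:6])[O:1][OH:4]>>COC[Se@@:3](C)=[O:4].C[C:5]([OH:6])=[O:1]`. As drawn, from left to right, this step is an oxidation of a selenide to the selenoxide by a peracid. Se3-O4 and H4-O6 are the two new bonds on the product side, and O4-H4 and O4-O1 are the two that are gone. On the left stand two molecules. The selenide `COC[Se:3]C` has Se3 bonded to a methyl group and to a methoxymethyl group, whose methylene carbon lies between Se3 and the ether oxygen. The peracid `C[C:5](=[O:6])[O:1][OH:4]` is peracetic acid: C5 bears a methyl group, carries O6 as its carbonyl oxygen and is singly bonded to O1, and O1 is joined to O4, the hydroxyl oxygen that holds H4. On the right stand the selenoxide `COC[Se@@:3](C)=[O:4]` and acetic acid `C[C:5](=[O:1])[OH:6]`. O4 passes from O1 to Se3, where it is drawn doubly bonded, and the drawing specifies one configuration at Se3. H4 passes from O4 to O6, which becomes the hydroxyl oxygen of the acid. O1-C5 rises to a double bond, making O1 the carbonyl oxygen, and C5-O6 drops to a single bond. One set of geometries, optimised at B3LYP-D3(BJ)/def2-SVP, serves both levels; each reaction energy is taken between the separate, relaxed molecules of the two sides; all energies are electronic energies in the gas phase. This step's reaction energy reads -22.8 kcal/mol at B3LYP-D3(BJ)/def2-SVP and -29.9 kcal/mol at B3LYP-D3(BJ)/def2-TZVP; the shift is -7.1 kcal/mol. In this class, with 36 steps counted, the same change of level shifts the reaction energy by -7.0 kcal/mol in the median, by -7.6 kcal/mol to -5.9 kcal/mol in eight of ten; this step, one of those counted, lies inside that span. As to a further step of the class, take 7.0 kcal/mol off the value at B3LYP-D3(BJ)/def2-SVP, and the result estimates its reaction energy at B3LYP-D3(BJ)/def2-TZVP, give or take 1.1 kcal/mol, that span's farthest reach from its median; it is the shift's spread that the margin measures: how near either level comes to the true value is another matter. For this step the rule yields -22.8 kcal/mol less 7.0 kcal/mol, that is -29.8 kcal/mol; the value computed at B3LYP-D3(BJ)/def2-TZVP is -29.9 kcal/mol, 0.1 kcal/mol away, inside the margin.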